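In `[O:2]=[C:5]([SiH3:4])c1ncco1` the carbonyl carbon C5 carries a silyl group and an oxazol-2-yl ring. In `O=C([SiH3])c1ccncc1` the same carbon carries the same silyl group and a 4-pyridyl ring. The two reactions are drawn as `c1coc([C:5](=[O:2])[SiH3:4])n1>>c1coc([C:5][O:2][SiH3:4])n1` and `c1cc([C:5](=[O:2])[SiH3:4])ccn1>>c1cc([C:5][O:2][SiH3:4])ccn1`. In both, the silicon Si4 moves from the carbonyl carbon to the carbonyl oxygen. Si4-O2 forms, Si4-C5 breaks, and the drawn C5-O2 double bond drops to a single bond. The group that varies thus stands directly on a reacting atom, C5, the atom that loses the silicon. In the oxazol-2-yl ring, the carbon attached to C5 lies between the ring oxygen and the ring nitrogen. In the 4-pyridyl ring, the nitrogen stands opposite the carbon attached to C5.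

From the structures, the forecaster expected the oxazol-2-yl ring to give the lower barrier. The forecaster reasoned that its carbon-nitrogen double bond would conjugate directly with C5 and delocalize the developing carbene character. The forecaster also reasoned that the ring nitrogen lone pair would reach the silicon midway between C5 and O2. The forecaster thought that the 4-pyridyl nitrogen would be too distant to touch the silicon. The forecaster concluded that the oxazol-2-yl barrier would be the lower one by a clear margin.

What follows is electronic energy at ωB97M-V/def2-TZVP on geometries from B3LYP-D3(BJ)/def2-SVP in the gas phase wherever nothing else is named, with each barrier counted from the reactant at its lowest located minimum. The blind forecast that the oxazol-2-yl member would have the lower barrier does not hold: the barrier in electronic energy above the reactant at its lowest located minimum at ωB97M-V/def2-TZVP//B3LYP-D3(BJ)/def2-SVP in the gas phase for the 4-pyridyl member, 29.8 kcal/mol, is lower than that for the oxazol-2-yl member, 33.5 kcal/mol. On the size of the gap, the blind forecast of 2.5 kcal/mol for the gap by which the oxazol-2-yl member would lie below the other, both barriers taken in electronic energy above the reactant at its lowest located minimum at ωB97M-V/def2-TZVP//B3LYP-D3(BJ)/def2-SVP in the gas phase, came out 6.2 kcal/mol too large. Between the two members, the barrier in electronic energy above the reactant at its lowest located minimum at ωB97M-V/def2-TZVP//B3LYP-D3(BJ)/def2-SVP in the gas phase of the 4-pyridyl member lies 3.7 kcal/mol below that of the oxazol-2-yl member.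

The transition states remain to be examined, bond by bond, and the bond orders are of Wiberg's kind, in the IAO basis, at B3LYP-D3(BJ)/def2-SVP. The ring stands on C5. The bond at that atom is Si4-C5, and the share of its change in bond order that Si4-C5 has made at the transition state of the oxazol-2-yl member, 43%, is smaller than that at the transition state of the 4-pyridyl member, 51%. At the other end of the silicon's shift, the share of its change in bond order that Si4-O2 has made at the transition state of the 4-pyridyl member, 63%, is larger than that at the transition state of the oxazol-2-yl member, 55%. Over both bonds, the mean share of their change in bond order that the two forming and breaking bonds have made at the transition state of the oxazol-2-yl member, 49%, is smaller than that at the transition state of the 4-pyridyl member, 57%. As for how evenly the bonds change, the synchronicity at the transition state of the oxazol-2-yl member, 0.88, and that at the transition state of the 4-pyridyl member, 0.89, are about the same. On the position along the path, the transition state is central in both members.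

In the products, `[SiH3:4][O:2][C:5]c1ncco1` and `[SiH3:4][O:2][C:5]c1ccncc1`, C5 keeps its ring and O2, and the silyl group sits on O2. The reaction energy in electronic energy between the separate, relaxed molecules of the two sides at ωB97M-V/def2-TZVP//B3LYP-D3(BJ)/def2-SVP in the gas phase for the oxazol-2-yl member, 28.7 kcal/mol, is higher than that for the 4-pyridyl member, 27.0 kcal/mol. Finally, the barrier in electronic energy above the reactant at its lowest located minimum at B3LYP-D3(BJ)/def2-SVP in the gas phase for the 4-pyridyl member, 36.5 kcal/mol, is lower than that for the oxazol-2-yl member, 39.4 kcal/mol.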